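What must change for `[H]/[N:8]=[CH:3]/[C:5](C)(N)[OH:9]` to become `C[C:5]1(N)[NH:8][CH:3]1[OH:9]`? Read from the labelled structures, C5-N8 forms and C3-O9 forms, while C5-O9 breaks. C3-N8, drawn double in the reactant, drops to a single bond. The hydroxyl group leaves C5 and arrives on its neighbour C3, and the imine nitrogen N8 bonds to C5, so the product holds a ring of three atoms: C5, N8 and C3. The whole step, with labels, is `[H]/[N:8]=[CH:3]/[C:5](C)(N)[OH:9]>>C[C:5]1(N)[NH:8][CH:3]1[OH:9]`.

What does the saddle point look like? The reacting atoms C3, C5, N8 and O9 form a ring of four atoms there. Its geometry, and those of the minima on both sides, were optimised at B3LYP-D3(BJ)/def2-SVP; every other level named below is a single point on these geometries.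

Before any height is quoted, a sceptic asks what is being counted and from where. The convention is this: barriers are counted from the minimum at the reactant end of the path; unless something else is named they are given in electronic energy, in the gas phase, at B3LYP-D3(BJ)/def2-SVP.

How high is the barrier at the geometry's own level, and what do the other three levels make of the same saddle point? For this step, on the geometries optimised at B3LYP-D3(BJ)/def2-SVP, the saddle point's and those of the minima on both sides, the barrier in electronic energy above the minimum at the reactant end of the path in the gas phase comes to 48.3 kcal/mol at B3LYP-D3(BJ)/def2-SVP, 48.2 kcal/mol at B3LYP/def2-SVP, 51.1 kcal/mol at M06-2X/def2-TZVP and 49.3 kcal/mol at ωB97M-V/def2-TZVP.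

What about the energy between the two ends of the path? At the geometry's own level the step has a 14.4 kcal/mol reaction energy in electronic energy between the minima at the two ends of the path at B3LYP-D3(BJ)/def2-SVP in the gas phase. Next in the order of levels stands a 14.0 kcal/mol reaction energy in electronic energy between the minima at the two ends of the path at B3LYP/def2-SVP//B3LYP-D3(BJ)/def2-SVP in the gas phase. The third level yields a 12.1 kcal/mol reaction energy in electronic energy between the minima at the two ends of the path at M06-2X/def2-TZVP//B3LYP-D3(BJ)/def2-SVP in the gas phase. The fourth assigns the step a 14.2 kcal/mol reaction energy in electronic energy between the minima at the two ends of the path at ωB97M-V/def2-TZVP//B3LYP-D3(BJ)/def2-SVP in the gas phase.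

Four barriers stand side by side; how far does each of the other levels differ from the geometry's own, and in which direction? Taking the levels in the same order as above, in electronic energy in the gas phase, the change from B3LYP-D3(BJ)/def2-SVP to B3LYP/def2-SVP//B3LYP-D3(BJ)/def2-SVP moves the barrier, counted from the minimum at the reactant end of the path, by 0.1 kcal/mol, which counts as about the same. For the next level in line, in electronic energy in the gas phase, the change from B3LYP-D3(BJ)/def2-SVP to M06-2X/def2-TZVP//B3LYP-D3(BJ)/def2-SVP raises the barrier, counted from the minimum at the reactant end of the path, by 2.8 kcal/mol. For the remaining level, in electronic energy in the gas phase, the change from B3LYP-D3(BJ)/def2-SVP to ωB97M-V/def2-TZVP//B3LYP-D3(BJ)/def2-SVP moves the barrier, counted from the minimum at the reactant end of the path, by 0.9 kcal/mol, which counts as about the same.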